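Question: for the intramolecular shift of two hydrogens that turns `CC(O)OCC(=O)O` into `CC(=O)OCC(O)O`, how high is the barrier, how long are the breaking bonds at the saddle point, and where on the path does the saddle point lie?

The forecaster could see the two drawn structures, the bonds that change, the level and the medium; it could see no energy, no length and no bond order. With the atoms numbered, the step is `C[CH:9](OC[C:3](O)=[O:5])[OH:6]>>C[C:9](OC[CH:3](O)[OH:5])=[O:6]`. In the reactant C9 carries a methyl group, the ether oxygen, the hydrogen H9 and the hydroxyl oxygen O6 with its hydrogen H6. C3 is the carbon of the carboxylic acid group, and O5 is its doubly bonded oxygen. A methylene group and the ether oxygen link C3 to C9. In the step C9-H9 breaks and O6-H6 breaks, while C3-H9 forms and O5-H6 forms. As drawn, C9-O6 rises to a double bond and C3-O5 drops to a single bond. What was a carbon with a hydroxyl group and an ether oxygen becomes the carbon of an ester, and the acid carbon ends with two hydroxyl groups and a hydrogen.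

The forecaster pictured H9 leaving C9 as a hydride and H6 travelling as a proton in a coupled movement. It reasoned that a hydride shift between two carbons with no catalyst to help would be costly. The forecaster argued that the bond of C9 to its hydrogen would have to be stretched a long way, that C3 would have to pyramidalize, and that bridging both hydrogens at once would add to the price. The two oxygens on C9 were thought to make the hydride more willing to leave, and the carbonyl group was thought to accept it reasonably once its oxygen was taking up the proton. In the forecaster's view nothing here would reduce the cost dramatically. The forecaster judged the whole change to be close to thermoneutral, so it expected a saddle point roughly midway along the path. From that it inferred that the hydride should sit about midway between the two carbons and that the proton should be partly handed over.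

Now the geometry. The reacting atoms form a ring of six atoms at the saddle point. The bond from C9 to the migrating hydrogen starts with a C9-H9 distance of 1.11 Å at the reactant end of the path, and the optimised saddle point has a C9-H9 distance of 1.42 Å at the transition state. For this bond, the forecast of 1.40 Å for C9-H9 was 0.02 Å too short, which counts as a hit. The hydroxyl bond begins with an O6-H6 distance of 0.97 Å at the reactant end of the path and is found with an O6-H6 distance of 1.24 Å at the transition state. The forecast of 1.20 Å for O6-H6 was 0.04 Å too short, which counts as a hit. The two new bonds show a C3-H9 distance of 1.39 Å and an O5-H6 distance of 1.18 Å.

How far have the bonds come? A word on the measures: bond orders are Wiberg bond orders in the IAO basis and charges are IAO charges, at B3LYP-D3(BJ)/def2-SVP. At the breaking end, the bond order of C9-H9 at the transition state, 0.42, and that of O6-H6, 0.40, are about the same, and at the forming end, the bond order of C3-H9 at the transition state, 0.46, and that of O5-H6, 0.46, are about the same. The two carbon-oxygen bonds appear as C9-O6 with a bond order of 1.36 at the transition state and C3-O5 with a bond order of 1.27. Over the whole set, the four forming and breaking bonds have made 52% of their change in bond order on average, and along the path the bonds change in one stage. As to the place of the saddle point on the path, the blind forecast that the transition state would be central holds: the transition state is central.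

The energies remain, and their convention is this: unless something else is named, an energy here is an electronic energy at ωB97M-V/def2-TZVP on geometries from B3LYP-D3(BJ)/def2-SVP in the gas phase, and a barrier is counted from the minimum at the reactant end of the path. Between the two minima the calculation finds a -1.9 kcal/mol reaction energy in electronic energy between the minima at the two ends of the path at ωB97M-V/def2-TZVP//B3LYP-D3(BJ)/def2-SVP in the gas phase. The climb comes out as a 46.6 kcal/mol barrier in electronic energy above the minimum at the reactant end of the path at B3LYP-D3(BJ)/def2-SVP in the gas phase. A second functional gives a 51.3 kcal/mol barrier in electronic energy above the minimum at the reactant end of the path at M06-2X/def2-TZVP//B3LYP-D3(BJ)/def2-SVP in the gas phase. The reference value is a 50.6 kcal/mol barrier in electronic energy above the minimum at the reactant end of the path at ωB97M-V/def2-TZVP//B3LYP-D3(BJ)/def2-SVP in the gas phase. On the height of the climb, the blind forecast of 46.0 kcal/mol for the barrier in electronic energy above the minimum at the reactant end of the path at ωB97M-V/def2-TZVP//B3LYP-D3(BJ)/def2-SVP in the gas phase was 4.6 kcal/mol too low.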